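Start with what the forecaster could see, and what it could not. It had the drawing and the list of bonds that change, and it had no number from the calculation. You are in the same seat now. Look at the drawing with me: `FC(F)[CH2:5][OH:7].C1CC[C:2](=[O:8])C1>>FC(F)[CH:5]=[O:7].C1CC[CH:2]([OH:8])C1`.

As drawn, from left to right, this step is an uncatalysed transfer of two hydrogens from an alcohol to a carbonyl group. Partner A is `[OH:7][CH2:5]C(F)F`, which bears H7, C5, O7 and H5, and partner B is `[O:8]=[C:2]1CCCC1`, which bears C2 and O8.

What can you read off? C5 carries the difluoromethyl group, the hydroxyl oxygen O7 and the hydrogen H5, and O7 carries H7. Partner B is a five-membered ring with one carbonyl group. In that carbonyl group, C2 is double-bonded to O8. Which bonds must change? H5 leaves C5 and goes to C2, and H7 leaves O7 and goes to O8. So H5-C2 and H7-O8 form, while H5-C5 and O7-H7 break. With those two hydrogens moved, C5-O7 rises to a double bond and C2-O8 drops to a single bond.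

What would you say about the height of this step? The forecaster reasoned that a transfer with no metal present should pay for that in its barrier. It argued that the difluoromethyl group should pull electron density away from C5 and make H5 a poor donor. It reasoned that the same group should also destabilise the aldehyde, and that the step should therefore be uphill. The forecaster guessed a figure for the barrier from this. And the transition state? The forecaster reasoned that an uphill, concerted transfer should have a late transition state. It pictured H7 already nearer to O8 than to O7, and it guessed a length for each of those two partial bonds.

Now open the calculation. Keep one convention in mind for what comes: barriers are counted from the complex of the two partners; unless something else is named they are given in electronic energy, in the gas phase, at PBE0-D3(BJ)/def2-TZVP//B3LYP-D3(BJ)/def2-SVP. How high is the climb? One count comes to a barrier of 25.0 kcal/mol in electronic energy above the separated molecules at B3LYP-D3(BJ)/def2-SVP in the gas phase. The other count comes to a barrier of 38.1 kcal/mol in electronic energy above the complex of the two partners at PBE0-D3(BJ)/def2-TZVP//B3LYP-D3(BJ)/def2-SVP in the gas phase. The blind forecast of 40.0 kcal/mol for the barrier in electronic energy above the complex of the two partners at PBE0-D3(BJ)/def2-TZVP//B3LYP-D3(BJ)/def2-SVP in the gas phase was 1.9 kcal/mol too high, which counts as a hit.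

And the step as a whole? For that you find a reaction energy in electronic energy between the minima at the two ends of the path at PBE0-D3(BJ)/def2-TZVP//B3LYP-D3(BJ)/def2-SVP in the gas phase that comes to 23.3 kcal/mol.

Next, split the climb by partner. The electronic distortion energy of partner B at B3LYP-D3(BJ)/def2-SVP in the gas phase, 18.8 kcal/mol, is smaller than that of partner A, 64.4 kcal/mol. Against these stands an electronic interaction energy of -58.1 kcal/mol between the two distorted partners at the transition state at B3LYP-D3(BJ)/def2-SVP in the gas phase.

Now the saddle point itself. It carries a single imaginary frequency of 1173i cm-1, and along the path the bonds change in one stage. Look at H7, the hydrogen passing between the two oxygens. For H7-O8 the path has an H7-O8 distance of 0.97 Å at the product end of the path and an H7-O8 distance of 1.10 Å at the transition state. The forecast of 1.15 Å for H7-O8 was 0.05 Å too long, which counts as a hit. For O7-H7 it has an O7-H7 distance of 0.98 Å at the reactant end of the path and an O7-H7 distance of 1.31 Å at the transition state. The forecast of 1.30 Å for O7-H7 was 0.01 Å too short, which counts as a hit.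

Now H5, the hydrogen passing between the two carbons. On this side the optimised structure has an H5-C5 distance of 1.32 Å and an H5-C2 distance of 1.35 Å.

How far has each bond come? For that you need one more convention: the charges are IAO charges and the bond orders are of Wiberg's kind, in the IAO basis, at B3LYP-D3(BJ)/def2-SVP. The bond orders of the two bonds that break compare like this: the bond order of H5-C5 at the transition state, 0.48, is larger than that of O7-H7, 0.33. For the two that form, the bond order of H5-C2 at the transition state, 0.44, is smaller than that of H7-O8, 0.54. Take H5: H5-C2 has made 48% of its change in bond order at the transition state, and H5-C5 has made 49% of its change in bond order. Take H7: H7-O8 has made 60% of its change in bond order, and O7-H7 has made 60% of its change in bond order.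

Has charge shifted between the partners by this point? Partner A has given up 0.13 e of charge at the transition state, and partner B has taken up 0.13 e of charge at the transition state. Which pairing of frontier orbitals offers the narrower gap? The gap from the HOMO of partner A to the LUMO of partner B at B3LYP-D3(BJ)/def2-SVP, 7.4 eV, is smaller than the gap from the HOMO of partner B to the LUMO of partner A at B3LYP-D3(BJ)/def2-SVP, 8.0 eV.

So where does the saddle point stand along the path? On average the four forming and breaking bonds stand at 54% of their change in bond order at the transition state. The blind forecast that the transition state would be late does not hold: this is a central transition state. With the geometries unchanged, a better level, ωB97M-V/def2-TZVP, gives this step a barrier of 45.3 kcal/mol above the complex of the two partners.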